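Start with the drawing: `c1coc([C:6]#[CH:8])c1.C1CO[BH:1]O1>>c1coc(/[CH:6]=[CH:8]/[B:1]2OCCO2)c1`. On the left is a terminal alkyne. C6 is the inner alkyne carbon and carries the furan ring, joined at the ring carbon next to the ring oxygen. C8 is the outer alkyne carbon and carries its own hydrogen. The boron reagent is a five-membered ring holding two oxygens and a two-carbon bridge. B1 is bonded to both of those oxygens and to H1. So the hydrogen that moves starts out on boron, and the alkyne offers two carbons, one with a ring on it and one with a hydrogen.

The step drawn here, read from left to right, is a hydroboration of an alkyne by a free monomeric borane, boron and hydrogen adding to one side over four centres.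

Reading across the arrow, two bonds form and one breaks. C8-B1 forms, so boron ends on the outer carbon, beside the hydrogen that C8 already had. C6-H1 forms, so H1 ends on the carbon that holds the furan ring. B1-H1 breaks. C8-C6 is drawn triple on the left and double on the right. The ring oxygens stay on B1 and the furan ring stays on C6.

Heights and the place of the transition state have to come from the calculation. Two conventions go with its numbers. Unless something else is named, barriers are counted from the complex of the two partners and given in electronic energy, in the gas phase, at B3LYP-D3(BJ)/def2-SVP. The bond orders are of Wiberg's kind, in the IAO basis and the charges are IAO charges.

Watch C8-B1, C6-H1 and B1-H1 on the way from the reactant end. At 25% of the stretch of the path in which the bonds change, the electronic energy at B3LYP-D3(BJ)/def2-SVP in the gas phase is 37.4 kcal/mol above the complex of the two partners, with C8-B1 at 1.94 Å (bond order 0.34), C6-H1 at 1.94 Å (0.04), B1-H1 at 1.22 Å (0.81).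

Where does the transition state lie? The transition state lies at 34% of the stretch of the path in which the bonds change.

How high is that point? The climb comes out as a 41.5 kcal/mol barrier at B3LYP-D3(BJ)/def2-SVP in the gas phase, in electronic energy, above the complex of the two partners. Beside it stands a 41.7 kcal/mol barrier at ωB97M-V/def2-TZVP//B3LYP-D3(BJ)/def2-SVP in the gas phase, in electronic energy, above the complex of the two partners.

How far have the three forming and breaking bonds come at that point? The three forming and breaking bonds have made 33% of their change in bond order at the transition state, on average: by that measure (under 40% early, over 60% late) it is early; where it lies on the way, in per cent of the stretch, is another measure.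

How does C8-B1 stand against C6-H1 and B1-H1 at the transition state? At the transition state, C8-B1 is further along than C6-H1, and at the transition state, B1-H1 is less advanced than C8-B1. Along the path the bonds change in one stage.

On the product side, C8-B1, C6-H1 and B1-H1 are the bonds to read again. At 99% of the stretch of the path in which the bonds change, the electronic energy at B3LYP-D3(BJ)/def2-SVP in the gas phase is 16.7 kcal/mol below the complex of the two partners, with C8-B1 at 1.53 Å (bond order 0.96), C6-H1 at 1.10 Å (0.88), B1-H1 at 2.02 Å (0.03). The point at 99% of that stretch is not the path's end: its energy stands 32.7 kcal/mol above the minimum at the product end of the path. The calculation gives a reaction energy of -49.4 kcal/mol at B3LYP-D3(BJ)/def2-SVP in the gas phase, in electronic energy, between the minima at the two ends of the path.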